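Note to self, one step, forecast first and calculation second.

What the forecaster could see: the structures, the bonds that change, the level and the medium. What it could not see: any number of the calculation, which means no energy, no length and no bond order.

The step as drawn: `CCC[C:3]1=[C:9](C)[CH2:5]S[CH2:7]1>>CCC[c:3]1[c:9](C)[cH:5]s[cH:7]1.[H][H]`.

The step drawn here, read from left to right, is a loss of dihydrogen from a five-membered ring (a 1,4-elimination across the ring).

Reading the left side: the ring has five atoms, namely sulfur, C5, C9, C3 and C7. C5 and C7 are both joined to sulfur. C5 carries H5 and C7 carries H7, and these are the two hydrogens that leave. C3 and C9 share the drawn double bond. The propyl group stands on C3 and the methyl group on C9, so neither group is on a carbon that loses hydrogen. On the right side the two hydrogens are one molecule and the ring is a thiophene. H5-H7 forms, while H5-C5 and C7-H7 break. Written with alternating bonds, the product ring has C5-C9 and C3-C7 rising to double bonds, and C9-C3 drops to a single bond.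

The forecaster pictured H5 and H7 moving toward each other across the ring. It reasoned that two strong carbon-hydrogen bonds would have to be largely broken before the new bond and the stabilisation of the product ring were available. The forecaster thought the ring would resist the bending of the two hydrogens. It assumed that a sulfur lone pair would ease the loosening carbon-hydrogen bonds somewhat. The forecaster concluded that the bond-breaking cost would outweigh that help.

For the geometry, the forecaster expected the carbon-hydrogen bonds to be stretched appreciably and H5-H7 to be close to a bonding value. It thought the driving force would pull the transition state early and the bond-breaking cost would keep it midway. It concluded that the transition state would be central.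

Now the calculation. The saddle point on this path has a single imaginary frequency of 1507i cm-1.

How high is the climb? One convention for everything that comes: unless something else is named, an energy here is a free energy (harmonic, 1 M) at B3LYP-D3(BJ)/def2-TZVP on geometries from B3LYP-D3(BJ)/def2-SVP in the gas phase and a barrier is counted from the minimum at the reactant end of the path.

Does the medium move the climb? At B3LYP-D3(BJ)/def2-SVP, in electronic energy, the SMD (solvation model based on density) continuum model of acetonitrile in place of the gas phase moves the barrier, counted from the reactant at its lowest located minimum, by 0.7 kcal/mol: the two values count as about the same, and at B3LYP-D3(BJ)/def2-SVP, in electronic energy, the SMD (solvation model based on density) continuum model of toluene in place of the gas phase moves the barrier, counted from the reactant at its lowest located minimum, by 0.7 kcal/mol: the two values count as about the same.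

Then the functionals and basis sets, one after the other. Level after level on the same structures (the saddle point and the minima on both sides, from B3LYP-D3(BJ)/def2-SVP), the barrier in free energy (harmonic, 1 M) above the minimum at the reactant end of the path in the gas phase reads 55.8 kcal/mol at B3LYP-D3(BJ)/def2-SVP, 55.6 kcal/mol at PBE0-D3(BJ)/def2-SVP, 61.1 kcal/mol at ωB97X-D/def2-SVP, 60.8 kcal/mol at ωB97X-D/def2-TZVP and 55.9 kcal/mol at B3LYP-D3(BJ)/def2-TZVP. The blind forecast of 44.0 kcal/mol for the barrier in free energy (harmonic, 1 M) above the minimum at the reactant end of the path at B3LYP-D3(BJ)/def2-TZVP//B3LYP-D3(BJ)/def2-SVP in the gas phase was 11.9 kcal/mol too low.

On to the geometry. The two carbon-hydrogen bonds in question appear as H5-C5 measuring 1.10 Å at the reactant end of the path and C7-H7 measuring 1.10 Å. The bond that forms comes out with H5-H7 measuring 0.76 Å at the product end of the path.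

Back along the path, the new bond shows H5-H7 measuring 1.03 Å at the transition state. The forecast of 1.05 Å for H5-H7 was 0.02 Å too long, which counts as a hit.

The carbon side of H5 has H5-C5 measuring 1.55 Å. The forecast of 1.45 Å for H5-C5 was 0.10 Å too short, which counts as a hit. Its partner on the other side of the ring goes the same way: H5-C5 at the transition state, 1.55 Å, and C7-H7, 1.55 Å, are about the same.

How far have the bonds come at the saddle point? Bond orders are Wiberg bond orders in the IAO basis and charges are IAO charges, at B3LYP-D3(BJ)/def2-SVP.

The three drawn bonds carry a bond order of 0.45 for H5-H7 at the transition state, a bond order of 0.45 for H5-C5 and a bond order of 0.44 for C7-H7. In the ring, the carbon-carbon bonds show a bond order of 1.25 for C5-C9 and a bond order of 1.25 for C3-C7, beside a bond order of 1.54 for C9-C3.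

Charge on the departing hydrogens comes next, with a charge of 0.13 e on H5 at the reactant end of the path beside a charge of 0.00 e on H5 at the transition state. H7 has a charge of 0.13 e on H7 at the reactant end of the path beside a charge of 0.00 e on H7 at the transition state.

And the timing of the whole event? The path runs in one stage. At the transition state, C7-H7 and H5-C5 are about equally far along. The three forming and breaking bonds have made 50% of their change in bond order on average at the transition state. The blind forecast that the transition state would be central holds: the saddle point is central.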